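You have four bonds to look at in `Clc1cccc(-[c:9]2nc[cH:8][n:6][n:2]2)c1.c1coc([C:4]#[CH:1])n1>>Clc1cccc(-[c:9]2nc[cH:8][c:4](-c3ncco3)[cH:1]2)c1.[N:6]#[N:2]`: C9-C1 and C8-C4 have to be made, and C9-N2 and N6-C8 have to be broken. As drawn, from left to right, this step is a Diels-Alder reaction of a triazine or pyridazine with an alkyne in which dinitrogen leaves in the same kinetic step. From the saddle point the path followed at this level leads down to the aromatic ring and dinitrogen and passes the bicyclic adduct's geometry without stopping at a minimum. What do you start from on the left? One molecule is a triazine, a six-membered ring of three carbons and three nitrogens. Going round it from C9, you meet an unlabelled nitrogen, an unlabelled carbon with its hydrogen, then C8, N6 and N2. The other molecule is an oxazole with an alkyne on the ring carbon between oxygen and nitrogen; C4 is the alkyne carbon bonded to that ring carbon, and C1 is the alkyne's end. What sits at the reacting atoms? C9 carries a chlorophenyl group, with the chlorine meta to the link. C8 carries a hydrogen, and so does C1. C4 carries the oxazole ring. And on the right? One product is a pyridine, a six-membered ring with one nitrogen, the unlabelled one of the triazine. C1 and C4 now stand between C9 and C8, where N2 and N6 stood on the left. C1-C4, a triple bond in the alkyne, is a ring bond of the pyridine. The chlorophenyl group on C9 lies next to the ring nitrogen, and the oxazole ring on C4 lies para to it. Where do N2 and N6 end up? They make up the other product, dinitrogen, with a triple bond between them. All energies are electronic energies in the gas phase; both levels are run on one set of geometries, from B3LYP-D3(BJ)/def2-SVP; by reaction energy is meant the difference between the separate, relaxed molecules of the two sides. The reaction energy of this step is -102.3 kcal/mol at B3LYP-D3(BJ)/def2-SVP, -104.9 kcal/mol at ωB97M-V/def2-TZVP; the shift is -2.6 kcal/mol. Among the 156 steps counted for this class, the median shift is -2.1 kcal/mol and eight of ten fall between -3.2 kcal/mol and -1.1 kcal/mol; among those counted, this step lies inside that span. For a further step of this class, the reaction energy at ωB97M-V/def2-TZVP is estimated as the one at B3LYP-D3(BJ)/def2-SVP less 2.1 kcal/mol; the margin is 1.1 kcal/mol, as far as that span reaches from the median; such a margin covers the move from one level to the other and says nothing of the error left at the second. Applied to this step, the rule turns -102.3 kcal/mol into -104.4 kcal/mol (less 2.1 kcal/mol), against -104.9 kcal/mol at ωB97M-V/def2-TZVP; the difference, 0.5 kcal/mol, is inside the margin.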